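On seeing the two structures, the forecaster thought of a methoxy group sliding from one carbon to its neighbour while a small ring closes. Look at what you are given. The reactant is `C=[C:7]=[CH:6][C:5](=O)[O:9]C` and the product is `C=[C:7]1[C:5](=O)[CH:6]1[O:9]C`. The methoxy oxygen O9 sits on the carbonyl carbon C5 in the reactant and on C6 in the product. C5-C7 forms and C6-O9 forms. C5-O9 breaks. The product has a three-membered ring made of C5, C6 and C7.

How did the forecaster go on from there? It reasoned that the step would destroy the stabilisation of the ester group and would break a carbon-oxygen bond of that ester. It reasoned that the small ring of the product with its carbonyl group should be costly, so that the step should run strongly against the energy. The forecaster concluded that the transition state should therefore lie late. It pictured the new carbon-carbon bond as largely made there, and it pictured the oxygen bridging its old and its new carbon with the old bond stretched but still present. The forecaster judged that the carbonyl carbon would be a poor nucleophile and that no group in the molecule would ease the climb. A very high barrier was what it expected.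

Now turn to the geometry of the saddle point, where the reacting atoms form a ring of four atoms. Where does the ring-closing bond stand? The optimised structure has C5-C7 measuring 2.22 Å at the transition state, against C5-C7 measuring 1.45 Å at the product end of the path. On that distance, the blind forecast of 1.85 Å for C5-C7 at the transition state is 0.37 Å shorter than the calculated value. And the bond that the oxygen leaves? It starts with C5-O9 measuring 1.35 Å at the reactant end of the path, and the saddle point shows C5-O9 measuring 2.24 Å at the transition state. The forecast of 1.95 Å for C5-O9 is 0.29 Å shorter than the calculated value. The oxygen's new contact appears as C6-O9 measuring 1.74 Å.

How far has each bond come? A word on the yardstick before you read any of it: bond orders are Wiberg bond orders in the IAO basis and charges are IAO charges, at B3LYP-D3(BJ)/def2-SVP. On that yardstick C5-O9 stands at 90% of its change in bond order at the transition state, while C6-O9 stands at 45% of its change in bond order. For the ring closure, C5-C7 stands at 16% of its change in bond order. Averaged over them, the three forming and breaking bonds have made 51% of their change in bond order on average. As for where the saddle point lies on the path, the blind forecast that the transition state would be late does not hold: the saddle point is central.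

That leaves the height of the climb, and you need the convention for it: the level is M06-2X/def2-TZVP//B3LYP-D3(BJ)/def2-SVP in the gas phase and the energies are given in electronic energy, unless something else is named; a barrier is counted from the minimum at the reactant end of the path. The end points are separated by a 37.7 kcal/mol reaction energy in electronic energy between the minima at the two ends of the path at M06-2X/def2-TZVP//B3LYP-D3(BJ)/def2-SVP in the gas phase. How high is the saddle point? In the calculation, keeping the structures of the saddle point and of the minima on both sides as B3LYP-D3(BJ)/def2-SVP gave them, the barrier in electronic energy above the minimum at the reactant end of the path in the gas phase is 88.4 kcal/mol at B3LYP-D3(BJ)/def2-SVP, 90.2 kcal/mol at ωB97M-V/def2-TZVP and 92.3 kcal/mol at M06-2X/def2-TZVP. Set against the last of these values, the blind forecast of 66.0 kcal/mol for the barrier in electronic energy above the minimum at the reactant end of the path at M06-2X/def2-TZVP//B3LYP-D3(BJ)/def2-SVP in the gas phase lies 26.3 kcal/mol under the calculated value.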